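Start with the groups on the reacting atoms, and keep your eye on the labels. In `COC[C:9]#[N+:7][S-:6]` you see a chain of three atoms: C9, N7 and S6. C9 carries a methoxymethyl group, N7 bears the formal plus charge and S6 bears the formal minus charge, with a triple bond drawn between C9 and N7. In `FC(F)(F)[N:8]=[CH2:4]` you see a double bond between C4 and N8. N8 carries the trifluoromethyl group, and C4 is a methylene end with two hydrogens on it. Both partners end up in `COC[C:9]1=[N:7][S:6][N:8](C(F)(F)F)[CH2:4]1`. That drawing holds a five-membered ring.

The step drawn here, read from left to right, is a 1,3-dipolar cycloaddition of a nitrile sulfide to an imine. This way round is one of two ways in which these two partners could add; calculation alone does not settle which way such partners take in an experiment.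

Now read off what has to change. Two bonds form, C9-C4 and S6-N8, and these close the ring. C4-N8 drops to a single bond. C9-N7 is drawn triple on the left and double on the right. In the ring, C4 stands between C9 and N8, and S6 stands between N7 and N8. You have every atom you need on the page now.

Two conventions, and then we walk the path from the reactant end. Unless something else is named, an energy here is an electronic energy at B3LYP-D3(BJ)/def2-SVP in the gas phase and a barrier is counted from the complex of the two partners. By bond order is meant the Wiberg bond order in the IAO basis.

Where does the transition state lie? The transition state lies at 34% of the stretch of the path in which the bonds change. How high is it? The calculation gives a 16.6 kcal/mol barrier at B3LYP-D3(BJ)/def2-SVP in the gas phase, in electronic energy, above the complex of the two partners. Beside that stands a 19.9 kcal/mol barrier at ωB97M-V/def2-TZVP//B3LYP-D3(BJ)/def2-SVP in the gas phase, in electronic energy, above the complex of the two partners.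

Now put your finger on C9-C4 and S6-N8. How long are these two bonds at that point, and what bond orders do they have? 34% into the stretch of the path in which the bonds change, the electronic energy at B3LYP-D3(BJ)/def2-SVP in the gas phase stands at 16.6 kcal/mol above the complex of the two partners; C9-C4 is 2.06 Å long (bond order 0.38), S6-N8 is 2.68 Å long (0.24). How far have the two forming bonds come there? The two forming bonds have made 31% of their change in bond order at the transition state, on average: by that measure (under 40% early, over 60% late) it is early; where it lies on the way, in per cent of the stretch, is another measure. Along the path the bonds change in one stage.

Now stay with C9-C4 and S6-N8 and move on to the product side of the transition state. 97% into the stretch of the path in which the bonds change, the electronic energy at B3LYP-D3(BJ)/def2-SVP in the gas phase stands at 14.0 kcal/mol below the complex of the two partners; C9-C4 is 1.53 Å long (bond order 0.97), S6-N8 is 1.96 Å long (0.80). At 97% of that stretch the path is not yet at its end: the energy there lies 5.9 kcal/mol above the minimum at the product end of the path. The step comes to a -19.9 kcal/mol reaction energy at B3LYP-D3(BJ)/def2-SVP in the gas phase, in electronic energy, between the minima at the two ends of the path. On the same geometries the more reliable ωB97M-V/def2-TZVP gives this step a reaction energy of -30.2 kcal/mol.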